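Exam question: for the reaction `O=C[C:1]#[N+:8][S-:6].CS[CH:4]=[CH2:5]>>CS[C@@H:4]1[S:6][N:8]=[C:1](C=O)[CH2:5]1`, trace the path from the reactant end to the product end, and state where the transition state lies and how the two new bonds change relative to each other.

Start with the partners as drawn. C1 carries a formyl group and is triply bonded to N8. N8 bears the positive formal charge and is bonded to S6, which bears the negative one. In the second partner, C4 carries a methylthio group and one hydrogen, and it is doubly bonded to C5, a methylene end. The sulfur of the methylthio group stays bonded to C4 and to its methyl group on both sides of the arrow. The carbon-oxygen double bond of the formyl group is also drawn alike on both sides.

The product as drawn holds a five-membered ring. Going round it gives C4, S6, N8, C1 and C5, with the formyl group still on C1 and the methylthio group still on C4. Two bonds form, C1-C5 and S6-C4. C5-C4 drops to a single bond. C1-N8 is drawn triple on the reactant side and double on the product side.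

As drawn, from left to right, this step is a 1,3-dipolar cycloaddition of a nitrile sulfide to an alkene.

What the drawing leaves open is the course of the path: the place of its transition state, the height of its barrier, and the relation in time between C1-C5 and S6-C4. For what comes next, energies are given in electronic energy at B3LYP-D3(BJ)/def2-SVP in the gas phase, unless something else is named, and a barrier is counted from the complex of the two partners. The bond orders are of Wiberg's kind, in the IAO basis.

Where on the path does the transition state lie? The transition state comes at 16% of the stretch of the path in which the bonds change. The atoms to look at there are C1 and C5, then S6 and C4. 16% into the stretch of the path in which the bonds change, the electronic energy at B3LYP-D3(BJ)/def2-SVP in the gas phase stands at 5.0 kcal/mol above the complex of the two partners; C1-C5 is 2.18 Å long (bond order 0.28), S6-C4 is 3.40 Å long (0.10). For the step the calculation finds a 5.0 kcal/mol barrier in electronic energy above the complex of the two partners at B3LYP-D3(BJ)/def2-SVP in the gas phase. Beside it stands an 8.9 kcal/mol barrier in electronic energy above the complex of the two partners at ωB97M-V/def2-TZVP//B3LYP-D3(BJ)/def2-SVP in the gas phase.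

Which of C1-C5 and S6-C4 has come further at the transition state? At the transition state, C1-C5 is further along than S6-C4. How far along is the transition state, judged by the bonds? Judged by how far the bond changes have come at the transition state, 19% on average (under 40% early, over 60% late), the transition state is early; the per cent of the stretch says where it lies on the way, which is another measure.

Do C1-C5 and S6-C4 change together or one after the other? Along the path C1-C5 changes before S6-C4. At which points of the path does each of them reach the middle of its change? C1-C5 reaches half of its change at 24% of the stretch of the path in which the bonds change, and S6-C4 reaches half of its change at 61% of that stretch. The path runs in one stage.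

The bond to look at next is S6-C4. 76% into the stretch of the path in which the bonds change, the electronic energy at B3LYP-D3(BJ)/def2-SVP in the gas phase stands at 18.4 kcal/mol below the complex of the two partners; C1-C5 is 1.53 Å long (bond order 0.95), S6-C4 is 2.50 Å long (0.60). At 76% of that stretch the path is not yet at its end: the energy there lies 24.6 kcal/mol above the minimum at the product end of the path. The step comes out with a reaction energy of -43.0 kcal/mol in electronic energy between the minima at the two ends of the path at B3LYP-D3(BJ)/def2-SVP in the gas phase. With the geometries unchanged, a better level, ωB97M-V/def2-TZVP, gives this step a reaction energy of -54.3 kcal/mol.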